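`CC(C)c1cccc[c:2]1[O:3][C:1](C)=[S:4]`

C2-S4 and C2-O3: which of these has to be made and which broken? Read the drawing and answer that yourself: `CC(C)c1cccc[c:2]1[O:3][C:1](C)=[S:4]>>CC(C)c1cccc[c:2]1[S:4][C:1](C)=[O:3]`. The step drawn here, read from left to right, is a 1,3 shift of an aryl group from oxygen to sulfur in O-aryl thiono compounds. What do you have on the left? A benzene ring whose carbon C2 carries O3, and O3 is joined to C1. C1 is a thiocarbonyl carbon with a methyl group and a double bond to S4. What sits beside C2 on the ring? An isopropyl group on the neighbouring ring carbon, and C2 itself bears no hydrogen. And on the right? A thioester: C2 carries S4, S4 is joined to C1, and C1 is a carbonyl carbon with a methyl group and a double bond to O3. Which bond is new on the product side? C2-S4 forms, between a ring carbon and sulfur. Which is gone? C2-O3 breaks, and C2 passes from O3 to S4. What happens between C1 and its two heteroatoms? O3-C1 rises to a double bond, and C1-S4 drops to a single bond. All energies are electronic energies in the gas phase; a reaction energy is the difference between the reactant and the product, each at its lowest located minimum; the geometries come from B3LYP-D3(BJ)/def2-SVP and stay the same at both levels. This step's reaction energy is -10.5 kcal/mol at B3LYP-D3(BJ)/def2-SVP and -11.4 kcal/mol at ωB97M-V/def2-TZVP: the reaction energy shifts by -0.9 kcal/mol. Over 253 counted steps of this class, the shift has a median of -1.4 kcal/mol, eight of ten from -1.9 kcal/mol to -1.0 kcal/mol; this step, one of those counted, lies over that span. Given a further step of the class, take 1.4 kcal/mol off the value at B3LYP-D3(BJ)/def2-SVP, and the result estimates that step's reaction energy at ωB97M-V/def2-TZVP; 0.5 kcal/mol is the margin (how far that span reaches from its median); such a margin covers the move from one level to the other and says nothing of the error left at the second. Applied to this step, the rule turns -10.5 kcal/mol into -11.9 kcal/mol (less 1.4 kcal/mol), where ωB97M-V/def2-TZVP gives -11.4 kcal/mol, 0.5 kcal/mol away, inside the margin; if the 1.4 kcal/mol is left out, the gap comes to 0.9 kcal/mol; since the margin is the span's longer side, a step beyond the end nearer the median can still lie inside it.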